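The bonds to be made and broken are read off the drawn reaction, `C=C/[CH:5]=[CH:9]/C(=O)N[C@H]1c2nc(CCc3ccccc3)cn2[C@H](CO)[C@@H](O)[C@@H]1O.C1[CH:8]=[CH:3][CH:4]=[CH:1]1>>C=C[C@@H:5]1[C@@H:9](C(=O)N[C@H]2c3nc(CCc4ccccc4)cn3[C@H](CO)[C@@H](O)[C@@H]2O)[C@H:1]2C[C@@H:8]1[CH:3]=[CH:4]2`. C5-C8 and C9-C1 are the two new bonds, and no bond between two atoms is lost outright. C5-C9, C8-C3 and C4-C1 each drop to a single bond, and C3-C4 rises to a double bond. As drawn, the step is a Diels-Alder reaction.

Next come the groups on the reacting atoms. In the substrate, C5 carries a vinyl group, whose terminal double bond appears unchanged in the product. C9 carries the amide carbonyl. The amide nitrogen stands on a six-membered ring, fused to an imidazole that bears a phenylethyl group, and that ring also holds two hydroxy groups and a hydroxymethyl group. In the cyclopentadiene, C8 and C1 are the ends of the diene, joined to each other through the ring methylene, which bridges them in the product.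

The two ends of the substrate's reacting double bond thus carry different groups, and this raises several questions. Throughout, the charges and the Wiberg bond orders were taken from GFN2-xTB. Are C5-C8 and C9-C1 equally long at the transition state? How far has each new bond formed there, and how far have the double bonds of the two partners changed? Which partner gives up charge to the other? How high does the barrier lie, and where does the step finish? The neural network potential OrbMol v2 yielded both energies and geometries. The potential approximates ωB97M-V/def2-TZVPD. A small network trained on like steps at the potential's target DFT level corrected both geometries and energies.

For the two new bonds, C5-C8 in the transition state, 2.14 Å, is shorter than C9-C1, 2.25 Å. Those two bonds appear as C5-C8 with a bond order of 0.35 at the saddle and C9-C1 with a bond order of 0.30. The alkene carbons of the substrate show C5-C9 with a bond order of 1.41, and the ring carbons of the cyclopentadiene show C8-C3 with a bond order of 1.43, C3-C4 with a bond order of 1.41 and C4-C1 with a bond order of 1.46. Between the partners, the cyclopentadiene has given up electron density at the transition state, and the substrate has taken up electron density at the transition state. The product has C5-C8 of length 1.57 Å in the path's last minimum and a C9-C1 distance of 1.57 Å at the path's end.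

For the energies, the measure is gas-phase electronic energy, from the two partners' complex. The calculation returns a 21.5 kcal/mol barrier. The step closes with an energy of reaction of -18.5 kcal/mol, from start to end of the path. One arrangement and conformer of the partners was followed, and a lower one may exist. The carbonyl group on the alkene lies away from the diene (exo), and the other approach is not told here.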